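Which bonds have to be made, and which have to change, in `COC(=O)C[C:3]#[N+:9][S-:4].FC(F)[C:7]#[CH:6]>>COC(=O)C[c:3]1[n:9][s:4][c:7](C(F)F)[cH:6]1`?

The step drawn here, read from left to right, is a 1,3-dipolar cycloaddition of a nitrile sulfide to an alkyne.

Two bonds form, C3-C6 and S4-C7, and no bond breaks. Two further bonds, C3-N9 and C6-C7, join the same atoms on both sides of the arrow and change their order.

What does the nitrile sulfide bring? `COC(=O)C[C:3]#[N+:9][S-:4]` holds a chain of three atoms, C3, N9 and S4. C3 is joined to N9 by a triple bond. N9 carries the formal positive charge, and S4, at the end of the chain, carries the formal negative charge. C3 also bears a methylene group, and this group carries the methyl ester. C3 and S4 are the two ends of the chain, and each of them receives one of the new bonds.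

What does the alkyne bring? `[CH:6]#[C:7]C(F)F` is a terminal alkyne, and C6-C7 is its triple bond. C6 carries one hydrogen. C7 carries the difluoromethyl group, whose carbon bears two fluorines and one hydrogen.

Which end pairs with which? As drawn, C3 pairs with C6, the end of the alkyne that holds the hydrogen. S4 pairs with C7, the end that holds the difluoromethyl group.

What is new in the product? `COC(=O)C[c:3]1[cH:6][c:7](C(F)F)[s:4][n:9]1` holds a five-membered ring of C3, N9, S4, C7 and C6, closed by C3-C6 and S4-C7. C3-N9 and C6-C7 are ring bonds there, each of them triple on the left of the arrow. The formal charges on N9 and S4 are gone.

B3LYP-D3(BJ)/def2-SVP, gas phase, for energies, geometries and harmonic frequencies alike; in this class two molecules meet at the saddle point, and both barriers count from the separated molecules. Added here is the change in zero-point energy, the energy that a molecule's vibrations keep even at absolute zero. The barrier goes from 2.5 kcal/mol in electronic energy to 3.3 kcal/mol with zero-point energy: by +0.8 kcal/mol. 337 reactions counted for the class: a median correction of +0.5 kcal/mol, four in five between +0.3 kcal/mol and +0.8 kcal/mol. A margin of 0.3 kcal/mol around the electronic barrier plus 0.5 kcal/mol took in at least four in five of these reactions: keep it for a further reaction. Here: 3.0 kcal/mol by the sum, 3.3 kcal/mol by the calculation: 0.3 kcal/mol apart, inside the margin.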